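The question is how high the barrier of the step `Fc1c(F)c(F)c(-c2cccc([C:3]3=[CH:5][C:2](=[O:10])[C:7](=[O:9])[O:6]3)c2)c(F)c1F>>Fc1c(F)c(F)c(-c2cccc([C:3]([CH:5]=[C:2]=[O:10])=[O:6])c2)c(F)c1F.[C-:7]#[O+:9]` lies, how long the bonds O6-C7 and C7-C2 are at the transition state, and where on the path that transition state stands.

On seeing the structures the forecaster thought of one motion in which a five-membered ring gives up C7 with its oxygen O9. The step drawn here, read from left to right, is a loss of carbon monoxide from a furan-2,3-dione to an alpha-oxoketene.

The drawing supplies the atoms to follow. C7 carries O9 and sits between O6 and C2. C2 carries O10, and C3 stands between O6 and C5. C3 also carries the aryl group, which bears a pentafluorophenyl ring. Two ring bonds break, O6-C7 and C7-C2, so C7 and O9 leave as carbon monoxide. While C7-O9 rises to a triple bond, the remaining ring atoms open into a chain: O6-C3 rises to a double bond, C5-C3 drops to a single bond and C2-C5 rises to a double bond. C5, C2 and O10 thereby make up the ketene end of the product, and O6 ends up as the oxygen of the ketone on C3.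

The forecaster judged O6-C7 to be an ester-type bond already weakened by its alpha-dicarbonyl surroundings. It reasoned that the lone pairs of O6 would feed the carbonyl growing at C3 as this bond stretched. It argued that C7-C2 would lag because cleaving it would need the ketene to form along C5, C2 and O10. The forecaster expected O6-C7 to be clearly longer than C7-C2 at the transition state.

For the height of the barrier, the forecaster thought the step would be driven by the stability of carbon monoxide and by relief from two adjacent carbonyls held in a small ring. It assumed that the aryl group and the pentafluorophenyl ring would be spectators with a mild effect on the barrier. It reasoned that rings of this kind would give up carbon monoxide on moderate heating and inferred its figure from that. The forecaster pictured both bonds partly broken and the ketene still bent at the transition state, and it concluded that this transition state would be central.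

Now the calculation, beginning with the energy. Energies are given in free energy (harmonic, 1 atm) at M06-2X/def2-TZVP//B3LYP-D3(BJ)/def2-SVP in the gas phase, unless something else is named, and a barrier is counted from the minimum at the reactant end of the path. The step as a whole carries a 4.3 kcal/mol reaction energy in free energy (harmonic, 1 atm) between the minima at the two ends of the path at M06-2X/def2-TZVP//B3LYP-D3(BJ)/def2-SVP in the gas phase. The climb from the ring to the top of the path comes out as a barrier of 24.9 kcal/mol in free energy (harmonic, 1 atm) above the minimum at the reactant end of the path at M06-2X/def2-TZVP//B3LYP-D3(BJ)/def2-SVP in the gas phase. The blind forecast of 32.0 kcal/mol for the barrier in free energy (harmonic, 1 atm) above the minimum at the reactant end of the path at M06-2X/def2-TZVP//B3LYP-D3(BJ)/def2-SVP in the gas phase lies 7.1 kcal/mol over the calculated value.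

The geometry of the two breaking bonds is the second part of the answer. The carbon-oxygen bond of the ring comes first in this account. The path starts from O6-C7 at 1.39 Å at the reactant end of the path and reaches O6-C7 at 2.07 Å at the transition state. The forecast of 2.05 Å for O6-C7 is 0.02 Å shorter than the calculated value and counts as a hit.

The carbon-carbon bond to the departing carbon is the other one to examine. Here the path starts from C7-C2 at 1.56 Å at the reactant end of the path and reaches C7-C2 at 2.08 Å at the transition state. The forecast of 1.85 Å for C7-C2 is 0.23 Å shorter than the calculated value.

The last part of the question is where the transition state stands on the path, and bond orders speak to that. By bond order is meant the Wiberg bond order in the IAO basis, by charge the IAO charge, at B3LYP-D3(BJ)/def2-SVP. The two breaking bonds show an O6-C7 bond order of 0.25 at the transition state and a C7-C2 bond order of 0.36. The atoms that stay in the chain show an O6-C3 bond order of 1.56, a C2-C5 bond order of 1.44 and a C5-C3 bond order of 1.20. The two carbonyl units add a C7-O9 bond order of 2.39 and an O10-C2 bond order of 1.95.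

What do the charges on the three ring atoms at the breaking bonds do? The ring oxygen has -0.32 e on O6 at the reactant end of the path and -0.42 e on O6 at the transition state. The departing carbon has 0.47 e on C7 at the reactant end of the path and 0.27 e on C7 at the transition state. The carbon that becomes the centre of the ketene has 0.29 e on C2 at the reactant end of the path and 0.43 e on C2 at the transition state.

How far have the breaking bonds come at the top of the path? O6-C7 has covered 76% of the way to its product bond order. C7-C2 has covered 59% of the way to its product bond order. Along the path the bonds change in one stage. The two breaking bonds have made 67% of their change in bond order on average at the transition state. The blind forecast that the transition state would be central does not hold: this is a late transition state.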